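Look at the board with me: `c1coc([C:9]2=[CH:6][CH2:3][CH2:7][CH:8]=[CH:11]2)c1.[CH:2]#[CH:5]>>c1coc(-[c:9]2[cH:11][cH:8][cH:7][cH:3][cH:6]2)c1.[CH2:2]=[CH2:5]`. What sits on and next to the reacting atoms? C3 and C7 are two bonded methylene carbons, with H3 on C3 and H7 on C7 among their hydrogens; the other ring neighbour of C3 is the alkene carbon C6, that of C7 is the alkene carbon C8, and the furan ring is bonded to C9, the double-bond partner of C6. The step drawn here, read from left to right, is a transfer of two hydrogens from a cyclohexadiene to an alkyne, drawn as one step. What are the molecules? On the left you have a cyclohexadiene bearing that furan ring, with C9-C6 and C8-C11 as its double bonds, and beside it acetylene, with one hydrogen on each of C2 and C5. On the right you have a furan carrying a phenyl group, and ethylene. Which bonds are new? H3-C2 forms and H7-C5 forms, which puts two hydrogens on each of C2 and C5, and the triple bond C2-C5 becomes a double bond. Which are gone? H3-C3 breaks and C7-H7 breaks. Drawn as a benzene ring on the right, the ring gives C3-C7, C3-C6 and C7-C8 double-bond character, and C9-C6 and C8-C11 lose their plain double-bond form. Both levels are run on one set of geometries, from B3LYP-D3(BJ)/def2-SVP; the comparison is of electronic energies in the gas phase; a reaction energy is the difference between the separate, relaxed molecules of the two sides. This step's reaction energy is -49.7 kcal/mol at M06-2X/def2-TZVP and -49.9 kcal/mol at ωB97M-V/def2-TZVP: the reaction energy shifts by -0.2 kcal/mol. Over 46 counted steps of this class, the shift has a median of -0.8 kcal/mol, eight of ten from -1.2 kcal/mol to -0.2 kcal/mol; this step, one of those counted, lies at the upper end of that span. For a further step in this class, take 0.8 kcal/mol off the value at M06-2X/def2-TZVP, and the result estimates that step's reaction energy at ωB97M-V/def2-TZVP, usually to within 0.6 kcal/mol (how far that span reaches from its median); that margin is on the change of level alone; the margin, 0.6 kcal/mol, is more than half of the median's 0.8 kcal/mol: the rule tells which way the reaction energy shifts rather than by how much. Worked on this step, -49.7 kcal/mol less 0.8 kcal/mol makes -50.5 kcal/mol, where ωB97M-V/def2-TZVP gives -49.9 kcal/mol; the difference, 0.6 kcal/mol, is inside the margin; without the median shift the two values lie 0.2 kcal/mol apart: on this step the rule widens the gap.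

How often such an estimate holds was counted on some computed cases of the class; for further cases it may hold less often.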